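`C[N-:3][N+:9]#[C:7]C(F)(F)F.C[C@@H](C(F)(F)F)[CH:2]=[O:6]`

Let us start with what you can read off the drawing. In the first partner, N3 carries a methyl group and a negative formal charge, N9 next to it carries the positive formal charge, and C7, joined to N9 by a triple bond, carries a trifluoromethyl group. In the second partner, C2 is a carbonyl carbon, double-bonded to O6 and bearing one hydrogen. Next to C2 stands a stereocentre with a methyl group, a trifluoromethyl group and a hydrogen of its own.

Here is the reaction as drawn: `C[N-:3][N+:9]#[C:7]C(F)(F)F.C[C@@H](C(F)(F)F)[CH:2]=[O:6]>>C[C@@H](C(F)(F)F)[C@H:2]1[N:3](C)[N:9]=[C:7](C(F)(F)F)[O:6]1`. What kind of step is this? The step drawn here, read from left to right, is a 1,3-dipolar cycloaddition of a nitrile imine to a carbonyl group.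

Now compare the two sides. Two bonds form, C7-O6 and N3-C2. O6-C2 drops to a single bond. C7-N9, triple on the left, stands as a double bond on the right, and N3-N9 is drawn single on both sides. Look at O6: on the left it has one neighbour, C2; on the right it has two, C2 and C7. Look at N3: on the left it has two neighbours, the methyl carbon and N9; on the right it has three, with C2 among them. The product is a five-membered ring. Walk round it and you meet C2, N3, N9, C7 and O6, with the methyl group still on N3 and the trifluoromethyl group still on C7.

Let us now walk the path itself. Barriers are counted from the complex of the two partners; unless something else is named they are given in electronic energy, in the gas phase, at B3LYP-D3(BJ)/def2-SVP. By bond order is meant the Wiberg bond order in the IAO basis, by charge the IAO charge.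

Begin with the pairs C7 and O6, N3 and C2, the atoms that end up bonded. 24% into the stretch of the path in which the bonds change, the electronic energy at B3LYP-D3(BJ)/def2-SVP in the gas phase stands at 6.7 kcal/mol above the complex of the two partners; C7-O6 is 2.35 Å long (bond order 0.09), N3-C2 is 2.36 Å long (0.15).

Where does the transition state lie? The transition state comes at 46% of the stretch of the path in which the bonds change. And how far have the bonds come there? Judged by how far the bond changes have come at the transition state, 27% on average (under 40% early, over 60% late), the transition state is early; the per cent of the stretch says where it lies on the way, which is another measure.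

How high is that transition state? The calculation gives a barrier in electronic energy above the complex of the two partners at B3LYP-D3(BJ)/def2-SVP in the gas phase that comes to 9.1 kcal/mol. Beside it stands a barrier in electronic energy above the complex of the two partners at ωB97M-V/def2-TZVP//B3LYP-D3(BJ)/def2-SVP in the gas phase that comes to 11.2 kcal/mol. The path runs in one stage.

What do C7-O6 and N3-C2 look like past the transition state? 98% into the stretch of the path in which the bonds change, the electronic energy at B3LYP-D3(BJ)/def2-SVP in the gas phase stands at 31.3 kcal/mol below the complex of the two partners; C7-O6 is 1.42 Å long (bond order 0.96), N3-C2 is 1.57 Å long (0.92).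

Note that at 98% of that stretch the path is not yet at its end: the energy there lies 15.4 kcal/mol above the minimum at the product end of the path. The step comes out with a -46.7 kcal/mol reaction energy in electronic energy between the minima at the two ends of the path at B3LYP-D3(BJ)/def2-SVP in the gas phase.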